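The reaction as drawn, `CO[CH:5]=[CH2:9].Fc1cc(F)cc([C:8](=[O:1])[O:10][OH:3])c1>>CO[C@H:5]1[CH2:9][O:3]1.Fc1cc(F)cc([C:8]([OH:1])=[O:10])c1`, places a methoxy group on C5 of the alkene and leaves C9 as a methylene end. On the other molecule, C8 bears the benzene ring with its two fluorine atoms, the carbonyl oxygen O1 and O10, which is bonded to O3, and O3 in turn to H3.

As drawn, from left to right, this step is an epoxidation of an alkene by a peracid (the Prilezhaev reaction).

Comparing the two sides, C9-O3, C5-O3 and H3-O1 form, while O3-O10 and O3-H3 break. C9-C5 drops to a single bond, O10-C8 rises to a double bond and C8-O1 drops to a single bond.

From these structures the forecaster reasoned that the methoxy group on C5 would make the double bond electron-rich. The forecaster expected the raised pi orbital to donate into the oxygen-oxygen antibonding orbital. It reasoned that the two fluorine atoms would withdraw electron density and make O3 more electrophilic. The forecaster thought the departing fragment would be a better leaving group. An electron-rich alkene with an electron-poor peracid should therefore have a barrier below that of a plain alkene with a plain peracid. The forecaster argued that a weak oxygen-oxygen bond and a carbon-carbon pi bond would be traded for two carbon-oxygen sigma bonds and a strengthened oxygen-hydrogen bond. It expected the reaction energy to be strongly negative.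

What follows is electronic energy at ωB97M-V/def2-TZVP on geometries from B3LYP-D3(BJ)/def2-SVP in the gas phase, with each barrier counted from the separated molecules, wherever nothing else is named. The climb to the saddle point comes out as a 19.3 kcal/mol barrier at ωB97M-V/def2-TZVP//B3LYP-D3(BJ)/def2-SVP in the gas phase, in electronic energy, above the separated molecules. On the height of this climb, the blind forecast of 13.0 kcal/mol for the barrier in electronic energy above the separated molecules at ωB97M-V/def2-TZVP//B3LYP-D3(BJ)/def2-SVP in the gas phase lies 6.3 kcal/mol under the calculated value.

Zero-point energy enters in a 19.4 kcal/mol barrier at ωB97M-V/def2-TZVP//B3LYP-D3(BJ)/def2-SVP in the gas phase, in electronic energy with zero-point energy, above the separated molecules. For enthalpy the calculation has a 19.4 kcal/mol barrier at ωB97M-V/def2-TZVP//B3LYP-D3(BJ)/def2-SVP in the gas phase, in enthalpy, above the separated molecules.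

The free energy of activation is the difference in Gibbs free energy between the saddle point and the reactants, the quantity that enters the rate of a step. Its first form here is a 30.1 kcal/mol barrier at ωB97M-V/def2-TZVP//B3LYP-D3(BJ)/def2-SVP in the gas phase, in free energy (harmonic, 1 atm), above the separated molecules. The treatment of the low modes leads to a 31.8 kcal/mol barrier at ωB97M-V/def2-TZVP//B3LYP-D3(BJ)/def2-SVP in the gas phase, in free energy (low modes after Grimme, 1 atm), above the separated molecules. The other standard state gives a 28.2 kcal/mol barrier at ωB97M-V/def2-TZVP//B3LYP-D3(BJ)/def2-SVP in the gas phase, in free energy (harmonic, 1 M), above the separated molecules. Both changes in one figure make a 29.9 kcal/mol barrier at ωB97M-V/def2-TZVP//B3LYP-D3(BJ)/def2-SVP in the gas phase, in free energy (low modes after Grimme, 1 M), above the separated molecules.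

All of these figures start from the separated molecules. The two molecules also form a complex, and this minimum is a starting point of its own. The calculation places there a 25.0 kcal/mol barrier at ωB97M-V/def2-TZVP//B3LYP-D3(BJ)/def2-SVP in the gas phase, in electronic energy, above the complex of the two partners. The same saddle point also shows a 25.1 kcal/mol barrier at ωB97M-V/def2-TZVP//B3LYP-D3(BJ)/def2-SVP in the gas phase, in free energy (harmonic, 1 M), above the complex of the two partners.

The path closes with a reaction energy of -54.6 kcal/mol at ωB97M-V/def2-TZVP//B3LYP-D3(BJ)/def2-SVP in the gas phase, in electronic energy, between the minima at the two ends of the path. Beside it stands a reaction energy of -54.8 kcal/mol at B3LYP-D3(BJ)/def2-SVP in the gas phase, in electronic energy, between the minima at the two ends of the path. The calculation also has a reaction energy of -50.4 kcal/mol at ωB97M-V/def2-TZVP//B3LYP-D3(BJ)/def2-SVP in the gas phase, in electronic energy, between the separate, relaxed molecules of the two sides. The blind forecast of -52.0 kcal/mol for the reaction energy in electronic energy between the separate, relaxed molecules of the two sides at ωB97M-V/def2-TZVP//B3LYP-D3(BJ)/def2-SVP in the gas phase lies 1.6 kcal/mol under the calculated value and counts as a hit.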